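Bonds to make and break: read them off the labelled reaction, `C1CC1[C:2]([CH:3]=[CH2:6])=[CH2:8].O=C[C:1](Cl)=[CH2:4]>>O=C[C@@:1]1(Cl)[CH2:6][CH:3]=[C:2](C2CC2)[CH2:8][CH2:4]1`. Two new bonds form: C6-C1 closes between the methylene end C6 and the substituted alkene carbon C1, and C8-C4 closes between the methylene ends C8 and C4. In the same step C1-C4 drops to a single bond, C6-C3 drops to a single bond and C2-C8 drops to a single bond, while C3-C2 rises to a double bond. The molecule holding C8, C2, C3 and C6 is an open-chain diene with a cyclopropyl group on C2 and a hydrogen on C3. Its partner is a small alkene: C4 is a methylene end, and C1 carries a chlorine atom and a formyl group. The six reacting atoms form a ring at the transition state, which is endo, with formyl as the reference group, and s-cis. The product has one new ring of six carbon atoms, in which C1 is a stereocentre bearing four different groups and C6, C8 and C4 are ring methylene carbons. For this reaction's class there is a card (a summary in numbers, counted over reactions of one class), made from 42 reactions that we computed ourselves; as drawn, each is a Diels-Alder reaction; all of them pair a 2-substituted open-chain diene with a 1,1-disubstituted alkene; of each the card counts the path that puts the dienophile's carbonyl, cyano or nitro group endo (under the diene, towards its two inner carbons) and places the carbon that bears it 1,4 to the diene's substituted carbon on the new ring. Electronic energies throughout, at ωB97M-V/def2-TZVP//B3LYP-D3(BJ)/def2-SVP in the gas phase; barriers are measured from the separated molecules. Eight of ten barriers of the card lie between 12.9 kcal/mol and 18.7 kcal/mol; the median is 16.1 kcal/mol. With each member left out in turn, the median of the others misses its barrier by 1.8 kcal/mol on the mean and comes within two kcal/mol for 60% of them. For this reaction the estimate, the median of the other members, is 16.2 kcal/mol. Calculated, this reaction's barrier is 12.4 kcal/mol. This reaction's barrier falls under the lower end of the span of eight of ten of the card's barriers. At 3.8 kcal/mol too high, the estimate's miss is larger than the card's mean error of 1.8 kcal/mol. At the saddle point, the card has C6-C1 between 2.52 Å and 2.87 Å in eight of ten reactions and estimates 2.69 Å; calculated: 2.76 Å; the card has C8-C4 between 1.97 Å and 2.08 Å in eight of ten reactions and estimates 2.02 Å; calculated: 2.02 Å. C6-C1 is the longer of the two forming bonds in the card's estimate and in the calculation alike.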